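Two bonds have to break in `O=[c:3]1[o:4][c:9](-c2ccc(-c3cc(F)cc(F)c3)o2)[n:5][s:1]1>>O=[C:3]=[O:4].Fc1cc(F)cc(-c2ccc([C:9]#[N+:5][S-:1])o2)c1`: C9-O4 and S1-C3. The step drawn here, read from left to right, is a loss of carbon dioxide from a 1,3,4-oxathiazol-2-one to a nitrile sulfide.

The reactant is built around a five-membered ring, which runs S1, C3, O4, C9, N5 and back to S1. C3 is the ring's carbonyl carbon: it carries an oxygen outside the ring by a double bond and stands between S1 and O4. C9 stands between O4 and N5, is joined to N5 by a double bond as drawn, and bears the one carbon substituent on the ring. That substituent is a furan, linked to C9 through a carbon next to the furan oxygen. The other carbon next to that oxygen bears a phenyl ring with two fluorines, both meta to the link between the two rings. Neither the furan nor the phenyl ring changes in the drawing, and the sulfur-nitrogen bond stays in place.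

Breaking C9-O4 and S1-C3 splits the five-membered ring into two fragments. One holds C3, O4 and the carbonyl oxygen; the other holds C9, N5 and S1, with the furan still on C9. No bond forms between atoms that start apart, and the other two changes lie in bonds that remain. C3-O4 rises to a double bond, which leaves C3 with two double bonds to oxygen. C9-N5 rises to a triple bond. N5 now bears a positive formal charge, and S1, bonded to N5 alone, is the end atom of the chain and bears a negative one.

The geometries come from B3LYP-D3(BJ)/def2-SVP; the barriers, electronic energies in the gas phase, count from the reactant at its lowest located minimum. -0.2 kcal/mol: by so much this step's barrier moves from B3LYP-D3(BJ)/def2-SVP, 35.4 kcal/mol, to B3LYP-D3(BJ)/def2-TZVP, 35.2 kcal/mol. That move has a median of -0.6 kcal/mol in its class (97 steps computed alike) and runs from -0.8 kcal/mol to -0.3 kcal/mol in eight of ten: this step lies over the upper end of that span. What to allow for on a next step of this class computed alike: 0.3 kcal/mol around the barrier at B3LYP-D3(BJ)/def2-SVP with the class's median added, as in eight of ten or more of these steps. For this step the sum did not come within the allowance: 34.8 kcal/mol, 0.4 kcal/mol from its barrier at B3LYP-D3(BJ)/def2-TZVP. B3LYP-D3(BJ)/def2-TZVP puts this step's barrier too low: on the same geometries ωB97M-V/def2-TZVP gives 43.9 kcal/mol.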